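Note to self, for later. Start at the reactant end of the path, where the chain is still open and the new bond is absent. The step as drawn, left to right: `C/[CH:3]=[CH:8]/[CH-:1][N+:7]#[C:5]C1OCCO1>>C[C@H:3]1[CH:8]=[CH:1][N:7]=[C:5]1C1OCCO1`.

Reading the left side along the chain: C3 carries the methyl group and one hydrogen, and it is double-bonded to C8. C8 is joined to C1, which holds the formal minus charge. C1 is joined to N7, which holds the formal plus charge, and N7 is triple-bonded to C5. The remaining substituent is a five-membered ring with two oxygen atoms, and it is drawn alike on both sides.

As drawn, from left to right, this step is a 1,5-electrocyclisation of a C-vinyl nitrile ylide.

The one bond that forms is C5-C3, so a ring closes through C3, C8, C1, N7 and C5. Across the drawing, C1-C8 rises to a double bond and C8-C3 drops to a single bond. C5-N7 is triple on the left and double on the right. Both formal charges are gone on the right. That side holds two five-membered rings, one of them with a nitrogen atom in it. On the right, C3 is bonded to C5, C8, the methyl carbon and one hydrogen.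

Conventions for everything below, so that I keep them straight. What follows is electronic energy at B3LYP-D3(BJ)/def2-SVP in the gas phase, with each barrier counted from the minimum at the reactant end of the path, wherever nothing else is named. The bond orders are of Wiberg's kind, in the IAO basis and the charges are IAO charges. The path runs in one stage.

Where does the transition state lie? The transition state lies at 31% of the stretch of the path in which the bonds change. What energy and what C5-C3 distance go with that spot? The point at 31% of the stretch of the path in which the bonds change has an electronic energy at B3LYP-D3(BJ)/def2-SVP in the gas phase of 12.0 kcal/mol above the minimum at the reactant end of the path, with 2.45 Å for C5-C3 (bond order 0.30).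

How high is the barrier? The climb comes out as a barrier of 12.0 kcal/mol at B3LYP-D3(BJ)/def2-SVP in the gas phase, in electronic energy, above the minimum at the reactant end of the path. Right next to it stands a barrier of 9.7 kcal/mol at ωB97M-V/def2-TZVP//B3LYP-D3(BJ)/def2-SVP in the gas phase, in electronic energy, above the minimum at the reactant end of the path.

How far has the bond change come at the transition state? Judged by how far the bond change has come at the transition state, 24% (under 40% early, over 60% late), the transition state is early; the per cent of the stretch says where it lies on the way, which is another measure.

Where on the stretch is C5-C3 half changed? C5-C3 is half changed at 50% of the stretch of the path in which the bonds change.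

Back to C5-C3, now past the saddle point. The point at 74% of the stretch of the path in which the bonds change has an electronic energy at B3LYP-D3(BJ)/def2-SVP in the gas phase of 2.9 kcal/mol below the minimum at the reactant end of the path, with 1.90 Å for C5-C3 (bond order 0.80).

From the point at 74% of that stretch the energy has 35.8 kcal/mol yet to fall to the minimum at the product end of the path. The step as a whole has a -38.7 kcal/mol reaction energy at B3LYP-D3(BJ)/def2-SVP in the gas phase, in electronic energy, between the minima at the two ends of the path. With the geometries unchanged, a better level, ωB97M-V/def2-TZVP, gives this step a reaction energy of -48.4 kcal/mol.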